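Start with the drawing, `CCC(=O)[C:7]1=[CH:3][C@H:1](OC)[C:2]1=O>>CCC(=O)[C:7](/[CH:3]=[CH:1]\OC)=[C:2]=O`, and ask what sits on the reacting atoms. C1 carries a methoxy group and a hydrogen, C2 is a carbonyl carbon, C3 carries a hydrogen, and C7 carries a propanoyl group; these four carbons make up a four-membered ring with its double bond between C7 and C3. As drawn, from left to right, this step is an electrocyclic ring opening of a cyclobutenone to a vinylketene. Which bond breaks, then? You break C2-C1, the single bond joining the carbonyl carbon to the methoxy-bearing carbon, and the ring opens there. What becomes of the ring double bond? C7-C3 drops to a single bond, and C3-C1 rises to a double bond. And the carbonyl carbon? C2-C7 rises to a double bond, so C2 bears just its oxygen and C7 in the new ketene unit. You can read one more thing off the product as drawn: across C3-C1, the methoxy group stands cis to C7. Geometries from B3LYP-D3(BJ)/def2-SVP; on them electronic energies in the gas phase, barriers from the minimum at the reactant end of the path. This step's barrier reads 27.9 kcal/mol at B3LYP-D3(BJ)/def2-SVP and 32.2 kcal/mol at ωB97M-V/def2-TZVP, a move by +4.3 kcal/mol. The moves of 127 steps computed alike in its class have the median +4.1 kcal/mol; the middle eight tenths reach from +2.9 kcal/mol to +5.2 kcal/mol: this step lies inside that span. In eight of ten or more of these steps the class's median, added to the barrier at B3LYP-D3(BJ)/def2-SVP, gave the barrier at ωB97M-V/def2-TZVP to within 1.2 kcal/mol: on a next step of the class computed alike allow for that much. Left as it stands, this step's 27.9 kcal/mol at B3LYP-D3(BJ)/def2-SVP lies 4.3 kcal/mol from its barrier at ωB97M-V/def2-TZVP; adding the median gives 32.0 kcal/mol and leaves 0.2 kcal/mol: within the allowance. The 127 steps counted include this step.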